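Let us start at the reactant end, with both molecules still intact as drawn. On the left of the board we have `[CH2:5]=[N+:8]=[N-:3]`, a methylene carbon C5 joined to the central nitrogen N8, which carries the formal positive charge, and beyond it the terminal nitrogen N3 with the formal negative charge. On the right we have `COC[CH:6]=[CH2:9]`, a terminal alkene whose inner carbon C6 bears the methoxymethyl group and whose outer carbon C9 is a plain methylene end. The product is `COC[C@H:6]1[CH2:5][N:8]=[N:3][CH2:9]1`, a ring of five atoms as drawn.

We read the bond changes straight off the two drawings. C5-C6 forms, and N3-C9 forms. C5-N8 drops to a single bond, and C6-C9 drops to a single bond as well. The two formal charges of the three-atom partner are gone in the product. At the transition state the reacting atoms C5, N8, N3, C9 and C6 form a ring of five atoms.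

So what do we want to know as we walk along the path? How high is the climb? Where on the path does the top lie? How does each of the two new bonds stand at the points where we stop? And does the path pass through anything on its way to the ring?

Before we quote anything, two conventions. For the energies, the level is B3LYP-D3(BJ)/def2-SVP in the gas phase and the energies are given in electronic energy, unless something else is named; a barrier is counted from the complex of the two partners. For the electronic bookkeeping, the charges are IAO charges and the bond orders are of Wiberg's kind, in the IAO basis.

We take the general shape of the journey to begin with: the path runs in one stage.

Now we stop on the way up and look at the two gaps across which the partners face each other, the carbon-carbon gap and the nitrogen-carbon gap. In the calculation, 26% into the stretch of the path in which the bonds change, the electronic energy at B3LYP-D3(BJ)/def2-SVP in the gas phase stands at 14.6 kcal/mol above the complex of the two partners; C5-C6 is 2.40 Å long (bond order 0.18), N3-C9 is 2.46 Å long (0.16).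

From here we keep our eyes on the same two distances and ask where the energy reaches its top. On that question, the transition state lies at 39% of the stretch of the path in which the bonds change. Seen through the bond changes, judged by how far the bond changes have come, the transition state is early.

How high is that top? The path's own level yields a barrier in electronic energy above the complex of the two partners at B3LYP-D3(BJ)/def2-SVP in the gas phase that comes to 16.8 kcal/mol. A single-point energy on the same geometries leaves us with a barrier in electronic energy above the complex of the two partners at ωB97M-V/def2-TZVP//B3LYP-D3(BJ)/def2-SVP in the gas phase that comes to 18.5 kcal/mol.

Beyond the top, we ask where each new bond reaches its midpoint. For the carbon-carbon bond, C5-C6 is half changed at 48% of the stretch of the path in which the bonds change. For the nitrogen-carbon bond, N3-C9 is half changed at 55% of that stretch.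

One more stop, on the product side, where the thing to look at is again the pair of ring-closing contacts and the energy relative to our zero. There, 75% into the stretch of the path in which the bonds change, the electronic energy at B3LYP-D3(BJ)/def2-SVP in the gas phase stands at 3.6 kcal/mol below the complex of the two partners; C5-C6 is 1.75 Å long (bond order 0.85), N3-C9 is 1.98 Å long (0.72).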